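Question: how does the oxetane `C[C@H]1OCC1(C)C` come apart into `CC=O` and `C=C(C)C`, and what does the path between them look like?

Begin at the reactant end of the path, with all four ring bonds intact. With labels the reactant is `C[C:5]1(C)[CH2:9][O:8][C@@H:4]1C`. Its ring has four atoms: C4, C5, C9 and O8. C4 carries a methyl group and a hydrogen, C5 carries two methyl groups, C9 is a methylene carbon, and O8 links C9 to C4. The products tell which ring bonds go and which stay. C4 and O8 end up in the aldehyde, C5 and C9 in the alkene. So C4-C5 breaks and O8-C9 breaks. These two bonds lie opposite each other in the ring. The other two ring bonds remain and are drawn double in the products: C4-O8 rises to a double bond, and C9-C5 rises to a double bond. The reacting atoms at the saddle point are the same four, a ring of four atoms.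

Three things are open. Do the bond changes come in a single event or in separate ones? Where on the path does the transition state lie? How high is the barrier?

Two conventions are needed for what comes next. For the bonds, charges are IAO charges and bond orders are Wiberg bond orders in the IAO basis. For the energies, unless something else is named, an energy here is an electronic energy at B3LYP-D3(BJ)/def2-SVP in the gas phase, and a barrier is counted from the minimum at the reactant end of the path.

Now walk along the path and watch the two breaking bonds, their lengths and their bond orders, beside the energy. Near the start of the stretch, at 6% of the stretch of the path in which the bonds change the electronic energy at B3LYP-D3(BJ)/def2-SVP in the gas phase is 21.5 kcal/mol above the minimum at the reactant end of the path, with C4-C5 at 1.68 Å (bond order 0.91), O8-C9 at 1.69 Å (0.88).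

The next thing to look at is the top of the profile, where both distances and both bond orders are again to be read. There, at 58% of that stretch the energy is 64.4 kcal/mol, with C4-C5 at 1.99 Å (bond order 0.43), O8-C9 at 2.03 Å (0.36). On the location of the saddle point, judged by how far the bond changes have come, the transition state is central.

How is the breaking of each bond placed along the stretch? For the carbon-carbon bond, C4-C5 is half changed at 56% of the stretch of the path in which the bonds change. For the carbon-oxygen bond, O8-C9 is half changed at 53% of that stretch. As for the number of events, along the path the bonds change in one stage.

The height of the climb comes next. The calculation finds a barrier in electronic energy above the minimum at the reactant end of the path at B3LYP-D3(BJ)/def2-SVP in the gas phase that comes to 64.4 kcal/mol. A single-point energy on the same geometries yields a barrier in electronic energy above the minimum at the reactant end of the path at ωB97M-V/def2-TZVP//B3LYP-D3(BJ)/def2-SVP in the gas phase that comes to 66.8 kcal/mol.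

What remains is the product side of the stretch, where the question is how much is left of the two ring bonds between the aldehyde part and the alkene part. Close to the end, at 94% of the stretch of the path in which the bonds change the electronic energy at B3LYP-D3(BJ)/def2-SVP in the gas phase is 40.6 kcal/mol above the minimum at the reactant end of the path, with C4-C5 at 2.25 Å (bond order 0.07), O8-C9 at 2.24 Å (0.05).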